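`[H]/[O+:2]=[C-:8]\[CH2:3]C(N)O>>NC(O)/[CH:3]=[CH:8]/[OH:2]` Of the three places along the path, is it at the transition state that the divalent carbon next to the protonated oxygen is most negative? As drawn, the reactant is a hydroxycarbene written in its charge-separated form, joined through a methylene group to a carbon that bears an amino group and a hydroxyl group. One hydrogen of the methylene group migrates to the neighbouring carbon: C3-H3 breaks and C8-H3 forms, and the product is an enol.

In e, and in the order reactant end of the path, transition state, product end, the named atoms bear these IAO charges, at B3LYP-D3(BJ)/def2-SVP: O2 -0.31, -0.41, -0.45; C8 0.02, -0.09, 0.07; H3 0.15, 0.21, 0.13; C3 -0.29, -0.17, -0.25. C8 is the carbon drawn with the formal negative charge, placed between the hydroxyl oxygen O2 and the methylene carbon C3, and of the three places it is at the transition state that C8 is most negative: by 0.11 e against the reactant end of the path, by 0.16 e against the product end. O2 is drawn with the formal positive charge and is bonded to C8 and to its own hydrogen; the two largest shifts toward negative charge among the named atoms on the way to the transition state are C8's and O2's: 0.11 e and 0.10 e. C3 is the methylene carbon from which H3 departs, and its other carbon neighbour bears the amino and hydroxyl groups; among the named atoms C3 has become more positive by 0.12 e on the way to the transition state, more than any other.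

Again reactant end, transition state, product end of the path: the Wiberg orders (IAO basis, at B3LYP-D3(BJ)/def2-SVP) of the bonds that change: C8-H3 0.02, 0.49, 0.93; C3-H3 0.92, 0.42, 0.00; C8-O2 1.50, 1.20, 1.09; C8-C3 1.08, 1.47, 1.83. H3 bridges C3 and C8 in a three-membered ring at the transition state, with the C8-O2 bond outside that ring, and in the mode that belongs to the single imaginary frequency of 1392i cm-1 at the transition state, C3-H3 has the largest share of the stretching of the two forming and breaking bonds: 68%. Reactant end of the path, transition state, product end: in that order, the sum of the Wiberg orders of the changing bonds that end at one atom: C8 (C8-H3, C8-O2 and C8-C3): 2.60, 3.16, 3.85, the transition state's neither the lowest nor the highest of the three by as much as 0.10; C3 (C3-H3 and C8-C3): 2.00, 1.89, 1.83, the transition state's neither the lowest nor the highest of the three by as much as 0.10. Where a labelled atom with two or more changing bonds is more negative at the transition state than at either end of the path, the sum of these bonds' orders is lowest at the transition state, by 0.10 or more against both ends, in 95 of every 100 such atoms in the steps computed for this set as this one was, neither lowest nor highest by that much in 5, and highest in 0; C8 belongs to the 5 in which it is neither. For the migration of H3 onto the carbene carbon the calculation gives a barrier of 24.7 kcal/mol in electronic energy above the minimum at the reactant end of the path at ωB97M-V/def2-TZVP//B3LYP-D3(BJ)/def2-SVP in the gas phase.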